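What the forecaster could see was the drawing of the molecules, the bonds that change, the level and the medium; it saw no number of the calculation. The reaction as drawn is `FC(F)(F)[C:7]1=[C:1](C(F)(F)F)[C@:9]2(C3OCCO3)O[C@H:5]1[CH:4]=[CH:6]2>>FC(F)(F)[C:7]#[C:1]C(F)(F)F.C1COC([c:9]2o[cH:5][cH:4][cH:6]2)O1`. As drawn, from left to right, this step is a retro-Diels-Alder loss of an alkyne from a 7-oxanorbornadiene to a furan. The reactant is a bicyclic cage with two bridgeheads, C9 and C5, linked through the ring oxygen. C9 carries the dioxolane ring and C5 carries a hydrogen. One two-carbon bridge runs from C9 through C1 and C7 to C5; its carbons are joined by the double bond C7-C1, and each bears a trifluoromethyl group. The other bridge runs from C9 through C6 and C4 to C5, with the double bond C6-C4 and a hydrogen on each carbon. Two bonds break, C9-C1 and C5-C7, so the cage has to open at both bridgeheads. C7 and C1 depart as the alkyne, joined by a triple bond and still carrying their trifluoromethyl groups. The remaining atoms C9, C6, C4, C5 and the oxygen make up the five-membered furan ring, with the dioxolane ring on C9. In that ring C6-C4 drops to a single bond, while C9-C6 and C4-C5 rise to double bonds.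

The forecaster reasoned that the furan and the small alkyne should supply a strong driving force. It argued that this gain would be opposed by the cost of breaking two sigma bonds with little new bonding to compensate at the saddle point. The forecaster concluded that these two terms would fix the barrier. The forecaster judged that the two breaking bonds should differ. It reasoned that the more substituted C9 should support partial radical or cationic character better than C5. It expected C9-C1 to be the longer of the two at the transition state. Both bonds should be well stretched there. The transition state should be central, between the reactant cage and the separated fragments.

Now the calculation. For the energies, energies are given in electronic energy at ωB97M-V/def2-TZVP//B3LYP-D3(BJ)/def2-SVP in the gas phase, unless something else is named, and a barrier is counted from the minimum at the reactant end of the path. For the whole step the calculation gives a reaction energy of 20.8 kcal/mol in electronic energy between the minima at the two ends of the path at ωB97M-V/def2-TZVP//B3LYP-D3(BJ)/def2-SVP in the gas phase. The forecaster's guess of a strong driving force does not hold in electronic energy at this level: the step is uphill between these minima. The climb comes out as a barrier of 39.9 kcal/mol in electronic energy above the minimum at the reactant end of the path at ωB97M-V/def2-TZVP//B3LYP-D3(BJ)/def2-SVP in the gas phase. The blind forecast of 27.0 kcal/mol for the barrier in electronic energy above the minimum at the reactant end of the path at ωB97M-V/def2-TZVP//B3LYP-D3(BJ)/def2-SVP in the gas phase came out 12.9 kcal/mol too low. The path has a single stage.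

The geometry comes next, one breaking bond at a time. The optimised structures have C9-C1 measuring 1.56 Å at the reactant end of the path and C9-C1 measuring 2.25 Å at the transition state. The forecast of 2.28 Å for C9-C1 came out 0.03 Å too long, which counts as a hit. The second breaking bond shows C5-C7 measuring 1.55 Å at the reactant end of the path and C5-C7 measuring 2.14 Å at the transition state. The forecast of 2.12 Å for C5-C7 came out 0.02 Å too short, which counts as a hit. Set side by side, C5-C7 at the transition state, 2.14 Å, is shorter than C9-C1, 2.25 Å.

How far has each change come? Here by bond order is meant the Wiberg bond order in the IAO basis, by charge the IAO charge, at B3LYP-D3(BJ)/def2-SVP. The two breaking bonds show a C9-C1 bond order of 0.32 at the transition state and a C5-C7 bond order of 0.37. Between the carbons of the departing alkyne the calculation finds a C7-C1 bond order of 2.36. The ring of the coming furan has a C9-C6 bond order of 1.30, a C4-C5 bond order of 1.31 and a C6-C4 bond order of 1.54. Measured against the whole change, C9-C1 stands at 66% of its change in bond order, and C5-C7 stands at 61% of its change in bond order. On average the two breaking bonds stand at 63% of their change in bond order. At the transition state, C9-C1 and C5-C7 are about equally far along. On its place along the path, the blind forecast that the transition state would be central does not hold: the transition state is late.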